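`CO[C:8]1=[C:5](c2ccccn2)[CH2:2][N:7]=[N:4][CH2:3]1>>CO[C:8]([C:5](c1ccccn1)=[CH2:2])=[CH2:3].[N:7]#[N:4]`

`CO[C:8]1=[C:5](OC(C)(C)C)[CH2:2][N:7]=[N:4][CH2:3]1>>CO[C:8]([C:5](OC(C)(C)C)=[CH2:2])=[CH2:3].[N:7]#[N:4]`

Taken from left to right as drawn, the one reaction is a retro-Diels-Alder loss of dinitrogen from a 3,6-dihydropyridazine to a diene and so is the other.

Common to the 2-pyridyl member and the tert-butoxy member is a six-membered ring on the left-hand side, bearing a methoxy group. In that ring, the methylene carbon C2 is joined to N7, N7 to N4 by a double bond, N4 to the methylene carbon C3, C3 to C8, C8 to C5 by a double bond, and C5 to C2. The methoxy group stands on C8. The right-hand side of each reaction holds two molecules: an open-chain diene with C2 and C3 as its methylene ends, and dinitrogen, made of N4 and N7. C2-N7 and C3-N4 are lost, and the ring is gone with them. C2-C5 and C8-C3 are double bonds on the right-hand side and single bonds on the left. N4-N7 is a triple bond on the right-hand side. C5-C8 is a single bond there. The one group that is changed is bound to C5 on both sides: a pyridine ring, attached through the carbon next to its nitrogen, in the 2-pyridyl member, and an oxygen carrying a tert-butyl group in the tert-butoxy member. It therefore sits directly on an atom whose bonds change.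

The level B3LYP-D3(BJ)/def2-SVP and electronic energy are common to the four reaction energies; the structures of reactants and products were optimised once, in the gas phase, and both media use them; one definition serves both members: right-hand side less left-hand side, taken between the separate, relaxed molecules of the two sides; a difference of 1.0 kcal/mol or less is too close to call; above that, the lower reaction energy is the more negative or less positive one.

In the gas phase the 2-pyridyl member shows a reaction energy of -30.1 kcal/mol, the tert-butoxy member one of -36.0 kcal/mol: a difference of 5.9 kcal/mol, and the tert-butoxy member lies lower.

In a conductor-like polarizable continuum model of acetonitrile, -26.6 kcal/mol is computed as the reaction energy of the 2-pyridyl member, -32.7 kcal/mol as that of the tert-butoxy member: a difference of 6.1 kcal/mol, and the tert-butoxy member lies lower.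

Run the tert-butoxy member's reaction forwards and the 2-pyridyl member's backwards, on paper: the energy of that exchange is the tert-butoxy member's reaction energy less the 2-pyridyl member's.

The shifts from the gas phase to the conductor-like model of acetonitrile are +3.5 kcal/mol (the 2-pyridyl member) and +3.3 kcal/mol (the tert-butoxy member); the difference between the two changes by 0.2 kcal/mol, from -5.9 kcal/mol to -6.1 kcal/mol.

The count for this class covers 315 pairs built from 253 reactions: by size, reaction energies shift by 3.2 kcal/mol in the median and differences change by 0.4 kcal/mol; eight in ten differences change by no more than 0.8 kcal/mol; ranking is possible in the gas phase for 240 pairs: in the conductor-like model of acetonitrile the ranking comes out the same in 221, opposite in 1, too close to call in 18; this pair was itself counted.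

In the case of one more pair from this class, the difference in the conductor-like model of acetonitrile can be put equal to the one in the gas phase, a rule that is off by 0.8 kcal/mol or less eight times out of ten; the lower member stays the lower in 221 of 240 pairs that can be ranked; single reaction energies are shifted at least twice as much, 3.2 kcal/mol against 0.4 kcal/mol in the median; the accuracy of the continuum model is not what these counts test.

In this pair the difference changes by 0.2 kcal/mol, within the rule's 0.8 kcal/mol; the tert-butoxy member stays the lower member, in the gas phase and in the conductor-like model of acetonitrile.

How often such an estimate holds was counted on some computed cases of the class; for further cases it may hold less often.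

With the geometries unchanged, a better level, ωB97M-V/def2-TZVP, gives gas-phase reaction energies of -38.1 kcal/mol for the 2-pyridyl member and -41.5 kcal/mol for the tert-butoxy member.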